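Start with what is drawn. The reactant is `[H]/[N:5]=[C:6](/O)[CH:3](N)[C:4](C)=O`. C3 is the central carbon: it bears an amino group, the acetyl carbon C4 and the carbon C6. C4 carries a methyl group and a carbonyl oxygen. C6 carries a hydroxyl group and is doubly bonded to N5, which has one hydrogen.

What does the product ask for? In `C[C:4](=O)[NH:5]/[C:6](O)=[CH:3]/N` the acetyl group sits on nitrogen. The bond N5-C4 forms and the bond C4-C3 breaks. C6-C3 rises to a double bond, and N5-C6 drops to a single bond. The reacting atoms N5, C4, C3 and C6 close a ring of four atoms at the transition state.

What would one expect from the structures alone? The forecaster reasoned that the lone pair on N5 attacks the carbonyl carbon C4 while the electrons of the departing bond flow toward C6. It reasoned that the carbonyl group accepts the nitrogen readily, so the new bond to nitrogen should change before the carbon-carbon bond. The forecaster thought that the cleavage is costly and would wait for the new bond. A small ring with poor overlap between the lone pair and the carbonyl group should make the barrier high, the forecaster argued. The transition state was expected to be central. The forecaster pictured no hidden intermediate, since the character left at C3 would pass at once into the new double bond, so a single stage was expected.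

Two conventions come in now. For the energies, the level is B3LYP-D3(BJ)/def2-SVP in the gas phase and the energies are given in electronic energy, unless something else is named; a barrier is counted from the minimum at the reactant end of the path. For the bonds, by bond order is meant the Wiberg bond order in the IAO basis, by charge the IAO charge.

Where do the atoms stand at the reactant end of the stretch? The distance from nitrogen to the acetyl carbon is the thing to look at: at 2% of the stretch of the path in which the bonds change the electronic energy at B3LYP-D3(BJ)/def2-SVP in the gas phase is 21.3 kcal/mol above the minimum at the reactant end of the path, with N5-C4 at 2.58 Å (bond order 0.04), C4-C3 at 1.64 Å (0.84).

Where is the top of the path? In the calculation, the transition state lies at 35% of the stretch of the path in which the bonds change. There, at the transition state, C4-C3 is further along than N5-C4. On the position, the blind forecast that the transition state would be central holds: judged by how far the bond changes have come, the transition state is central.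

How high is that top? The path's own energy profile has a barrier of 57.0 kcal/mol in electronic energy above the minimum at the reactant end of the path at B3LYP-D3(BJ)/def2-SVP in the gas phase. A single-point energy on the same geometries yields a barrier of 60.3 kcal/mol in electronic energy above the minimum at the reactant end of the path at ωB97M-V/def2-TZVP//B3LYP-D3(BJ)/def2-SVP in the gas phase. The blind forecast of 40.0 kcal/mol for the barrier in electronic energy above the minimum at the reactant end of the path at B3LYP-D3(BJ)/def2-SVP in the gas phase was 17.0 kcal/mol too low.

What does the acetyl group look like beyond the top? The same two contacts of C4 are the ones to read: at 49% of the stretch of the path in which the bonds change the electronic energy at B3LYP-D3(BJ)/def2-SVP in the gas phase is 44.8 kcal/mol above the minimum at the reactant end of the path, with N5-C4 at 1.70 Å (bond order 0.73), C4-C3 at 2.33 Å (0.12).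

How do the two bonds share the stretch? For the new bond, N5-C4 reaches half of its change at 45% of the stretch of the path in which the bonds change. For the old one, C4-C3 reaches half of its change at 27% of that stretch. As to the sequence, the blind forecast that N5-C4 would change before C4-C3 along the path is one that the numbers lean against: they put C4-C3 ahead, though not by enough on every measure for a firm call.

Does anything interrupt the path between its two ends? The forecast that the path would run in one stage holds: the path runs in one stage.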